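What could the forecaster see? It had no number of the calculation, no energy and no length. It had the level, the medium, the list of changing bonds and the structures themselves: `[O:1]=[CH2:6].C=[CH:7][NH:5]C(N)=O>>C=[CH:7][O:1][CH2:6][NH:5]C(N)=O`. Partner A is `[CH2:6]=[O:1]`, which bears O1 and C6, and partner B is `C=[CH:7][NH:5]C(N)=O`, which bears N5 and C7.

In partner B, N5 carries the urea carbonyl and is bonded to C7, the inner carbon of the vinyl group. In the drawing, C6-N5 forms, C7-O1 forms and N5-C7 breaks, while C6-O1 drops to a single bond. The reacting atoms form a ring of four atoms at the transition state.

The forecaster pictured a four-center exchange in which these changes would happen together. It reasoned that the breaking bond and the forming bonds could not all overlap well at once. The urea group and the vinyl group should help only a little, and the forecaster concluded that neither could turn such an exchange into an easy one. From this reasoning it inferred a figure for the barrier. The forecaster expected C6-N5 to be fairly advanced at the transition state, with N5-C7 stretched. Both bonds should stand about midway through their change. It reasoned that the overall reaction would be close to thermoneutral, so the transition state should sit near the middle of the path.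

Each of these expectations needs its own number, and the first question is how high the climb is. The level is ωB97M-V/def2-TZVP//B3LYP-D3(BJ)/def2-SVP in the gas phase and the energies are given in electronic energy, unless something else is named; a barrier is counted from the separated molecules. The calculation gives a 52.2 kcal/mol barrier in electronic energy above the separated molecules at ωB97M-V/def2-TZVP//B3LYP-D3(BJ)/def2-SVP in the gas phase. The blind forecast of 58.0 kcal/mol for the barrier in electronic energy above the separated molecules at ωB97M-V/def2-TZVP//B3LYP-D3(BJ)/def2-SVP in the gas phase came out 5.8 kcal/mol too high.

What has to be known next is the geometry around N5. The path opens with N5-C7 measuring 1.40 Å at the reactant end of the path, and the optimised structure has N5-C7 measuring 1.77 Å at the transition state. The forecast of 1.95 Å for N5-C7 came out 0.18 Å too long.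

And the new bond at the same nitrogen? The computed path has C6-N5 measuring 1.43 Å at the product end of the path, and the optimised structure has C6-N5 measuring 1.50 Å at the transition state. The forecast of 1.85 Å for C6-N5 came out 0.35 Å too long.

The remaining new bond completes the exchange: the calculation has C7-O1 measuring 1.85 Å, and then C7-O1 measuring 1.36 Å at the product end of the path.

Lengths are one measure, and the electrons call for two others. Charges are IAO charges and bond orders are Wiberg bond orders in the IAO basis, at B3LYP-D3(BJ)/def2-SVP. Where does the charge go? Partner A has taken up 0.25 e of charge at the transition state, and partner B has given up 0.25 e of charge at the transition state. The oxygen of partner A shows -0.34 e on O1 at the reactant end of the path and then -0.55 e on O1 at the transition state. The nitrogen of partner B shows -0.34 e on N5 at the reactant end of the path and then -0.23 e on N5 at the transition state.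

How many stages does the path hold? The path runs in one stage. What do the bonds look like at its highest point? The calculation has a bond order of 0.90 for C6-N5 at the transition state, a bond order of 0.60 for N5-C7 and a bond order of 0.47 for C7-O1. The double bond of partner A stands at a bond order of 1.08 for C6-O1.

How far has each bond come, then, on its own scale? C6-N5 has made 86% of its change in bond order. That is further along than the forecaster's guess of about midway for this bond. N5-C7 has made 47% of its change in bond order, and C7-O1 has made 45% of its change in bond order. C6-N5 is further along than N5-C7 at the transition state. The three forming and breaking bonds have made 59% of their change in bond order on average at the transition state. As to the place of the saddle point on the path, the blind forecast that the transition state would be central holds: this is a central transition state.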